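Groups at the reacting atoms, straight off the drawing: `C/[CH:3]=[C:7](\C)[O:1][B:6](C)C.FC[CH:2]=[O:9]>>C[C@H:3]([C:7](C)=[O:1])[C@H:2](CF)[O:9][B:6](C)C`. The left side has two molecules. One is the enolate, with C3 double-bonded to C7; C3 carries a methyl group and one hydrogen, C7 carries a methyl group and O1, and O1 is bonded to B6, which holds two methyl groups. The other is the aldehyde: C2 is double-bonded to O9 and carries one hydrogen and a fluoromethyl group. As drawn, from left to right, this step is an aldol addition of a boron enolate to an aldehyde over a ring of six in which boron passes from the enolate's oxygen to the aldehyde's. New on the product side are C3-C2 and B6-O9. O1-B6 breaks. C7-O1 rises to a double bond, C3-C7 drops to a single bond, and O9-C2 drops to a single bond. The right side is one molecule, a ketone with its carbonyl carbon at C7. C3 is a stereocentre in it, bearing a methyl group, one hydrogen, C7 and C2. C2 is a second stereocentre, bearing a fluoromethyl group, one hydrogen, O9 and C3. O9 is bonded to B6, the boron with two methyl groups. Both levels are run on one set of geometries, from B3LYP-D3(BJ)/def2-SVP; all energies are electronic energies in the gas phase; reaction energies are differences between the separate, relaxed molecules of the two sides. From B3LYP-D3(BJ)/def2-SVP to B3LYP-D3(BJ)/def2-TZVP this step's reaction energy goes from -34.5 kcal/mol to -28.1 kcal/mol; that is a shift of +6.4 kcal/mol. Within the class, over 54 counted steps, the shift has its median at +4.9 kcal/mol; +3.9 kcal/mol to +5.6 kcal/mol holds eight of ten; among those counted, this step lies over that span. Given a further step of the class, the class's rule gives its reaction energy at B3LYP-D3(BJ)/def2-TZVP as the one at B3LYP-D3(BJ)/def2-SVP plus 4.9 kcal/mol, usually to within 1.0 kcal/mol, that span's farthest reach from its median; it is the shift's spread that the margin measures: how near either level comes to the true value is another matter. For this step the rule yields -34.5 kcal/mol plus 4.9 kcal/mol, that is -29.6 kcal/mol; the calculation at B3LYP-D3(BJ)/def2-TZVP has -28.1 kcal/mol; 1.5 kcal/mol apart, outside the margin.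

How often such an estimate holds was counted on some computed cases of the class; for further cases it may hold less often.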